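Bonds first, then, for this step: `[Pd+:6]<-1<-2(<-[CH2:1]=[CH:3]2C(=O)OC)(<-[P:4](CC[P:5]1(C(C)C)C(C)C)(C(C)C)C(C)C)[c:2]1cccc(Oc2c3ccccc3nc(C(Cl)(Cl)Cl)n2)c1>>[Pd+:6]1<-2<-3(<-[c:2]4([cH]2c(ccc4)Oc2c4ccccc4nc(n2)C(Cl)(Cl)Cl)[CH2:1][C@@H:3]1C(OC)=O)<-[P:4](C(C)C)(CC[P:5]3(C(C)C)C(C)C)C(C)C`. As drawn, C2-C1 forms, Pd6-C1 breaks and Pd6-C2 loosens. The change drawn is an insertion of an alkene into a bond between cationic palladium and an aryl carbon. An arrow in the drawing shows a ligand atom that lends electrons to the metal, and neighbouring carbons with arrows are held side-on as one unit. Behind the energies and coordinates stands the neural network potential OrbMol v2.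

Now to what sits on the metal. At the start Pd6 bears bis(diisopropylphosphino)ethane. Its other partners are the aryl ring, attached through C2, and the alkene of C1 and C3, which has a terminal methylene at C1 and a methyl ester on C3. The aryl ring also carries, meta to C2, an oxygen link to a quinazoline with a trichloromethyl group. None of that far group takes part in the bond changes. In the product, C1 is a methylene between C2 and C3, and C3 is bonded to Pd6 and still carries the ester.

The drawing leaves some things open. Which atoms face each other across Pd6? On Pd6, C2 lies opposite P4 at the start and C3 opposite P5 at the end; forms with the ligands rearranged were not computed. How does the alkene sit at the start? The alkene starts in the plane of the other ligands, so no turn from an upright form is in the barrier. What happens to the aryl ring once C1 has joined it? The ring that moved stays on Pd6 at the end, side-on through C2 and its neighbour. What is the overall charge, and does anything accompany it? The whole holds one positive charge in all, with no counterion.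

Next comes the shape, starting with the new bond. C2-C1 runs from 2.61 Å in the first minimum to 2.07 Å at the saddle point and to 1.52 Å in the second minimum. Then the contacts to the metal. Pd6-C2 is 2.08 Å in the first minimum and 2.14 Å at the saddle, and at the transition state Pd6-C1 reads 2.31 Å; it is 2.33 Å in the first minimum and 2.74 Å in the second minimum. Now the old alkene carbons. C3-C1 moves from 1.36 Å through 1.42 Å at the saddle to 1.53 Å, while Pd6-C3 runs from 2.15 Å at the saddle point to 2.10 Å in the second minimum. Last, the phosphorus atoms. Pd6-P4 goes from 2.38 Å in the first minimum to 2.31 Å at the saddle and to 2.25 Å in the second minimum. Pd6-P5 stands at 2.33 Å in the transition state, against 2.30 Å in the first minimum and 2.37 Å in the second minimum.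

OrbMol v2 imitates ωB97M-V/def2-TZVPD, and a small network trained at this level on similar steps corrected its electronic energies. On to the energies. Barriers count from the first minimum, in gas-phase electronic energy. This step has a barrier of 5.4 kcal/mol. The barrier is that of a single starting conformer. The step ends 22.2 kcal/mol below its start, and it carries a return barrier of 27.6 kcal/mol. Only this one step of the cycle was calculated.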